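`FC(F)(F)c1ccc[c:4]([N+:5]#[C-:1])c1`

Two bonds decide this reaction: C4-N5 breaks and C4-C1 forms. That is the whole of the change in `FC(F)(F)c1ccc[c:4]([N+:5]#[C-:1])c1>>FC(F)(F)c1ccc[c:4]([C:1]#[N:5])c1`. In the starting isocyanide `FC(F)(F)c1ccc[c:4]([N+:5]#[C-:1])c1` the ring carbon C4 carries the nitrogen N5, and the terminal carbon C1 hangs on the outer end of N5, drawn with a formal negative charge against the positive one on nitrogen. In the nitrile `FC(F)(F)c1ccc[c:4]([C:1]#[N:5])c1` the same two-atom unit is turned end for end: C4 now holds C1, N5 is the outer atom, and the formal charges are gone. The triple bond between C1 and N5 is drawn the same on both sides. The trifluoromethyl group sits on the ring, meta to C4, and takes no part in the bond changes as drawn.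

For somebody who wants to know whether such an isocyanide survives handling, the practical questions are plain. How high is the barrier for this turn of the two-atom unit on C4? How much energy is set free on the way to the nitrile? And how far does either number depend on the level of theory that a paper happens to quote?

The saddle point and the minima on both sides were optimised at B3LYP-D3(BJ)/def2-SVP in the gas phase; every other level is a single point on those structures. A word on the bookkeeping comes before any energy: barriers are counted from the reactant at its lowest located minimum; unless something else is named they are given in electronic energy, in the gas phase, at B3LYP-D3(BJ)/def2-SVP.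

Now the barriers, one level after another: with the saddle point and the minima on both sides kept as optimised at B3LYP-D3(BJ)/def2-SVP, the barrier in electronic energy above the reactant at its lowest located minimum in the gas phase comes to 42.3 kcal/mol at B3LYP-D3(BJ)/def2-SVP, 38.6 kcal/mol at M06-2X/6-31G(d), 38.2 kcal/mol at M06-2X/def2-TZVP, 38.1 kcal/mol at PBE0-D3(BJ)/def2-TZVP and 42.3 kcal/mol at ωB97X-D/def2-SVP.

Next the reaction energies, beginning with the level of the geometries, where the calculation finds a -19.1 kcal/mol reaction energy in electronic energy between the separate, relaxed molecules of the two sides at B3LYP-D3(BJ)/def2-SVP in the gas phase. The next level in the series yields a -19.4 kcal/mol reaction energy in electronic energy between the separate, relaxed molecules of the two sides at M06-2X/6-31G(d)//B3LYP-D3(BJ)/def2-SVP in the gas phase. Then comes a -19.0 kcal/mol reaction energy in electronic energy between the separate, relaxed molecules of the two sides at M06-2X/def2-TZVP//B3LYP-D3(BJ)/def2-SVP in the gas phase. The fourth level returns a -20.9 kcal/mol reaction energy in electronic energy between the separate, relaxed molecules of the two sides at PBE0-D3(BJ)/def2-TZVP//B3LYP-D3(BJ)/def2-SVP in the gas phase. The series closes with a -18.6 kcal/mol reaction energy in electronic energy between the separate, relaxed molecules of the two sides at ωB97X-D/def2-SVP//B3LYP-D3(BJ)/def2-SVP in the gas phase.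

What remains is the size of each shift in the barrier against the level of the geometries, in the same order. To begin, going from B3LYP-D3(BJ)/def2-SVP to M06-2X/6-31G(d)//B3LYP-D3(BJ)/def2-SVP, in electronic energy in the gas phase, lowers the barrier, counted from the reactant at its lowest located minimum, by 3.8 kcal/mol. Then going from B3LYP-D3(BJ)/def2-SVP to M06-2X/def2-TZVP//B3LYP-D3(BJ)/def2-SVP, in electronic energy in the gas phase, lowers the barrier, counted from the reactant at its lowest located minimum, by 4.2 kcal/mol. In turn, going from B3LYP-D3(BJ)/def2-SVP to PBE0-D3(BJ)/def2-TZVP//B3LYP-D3(BJ)/def2-SVP, in electronic energy in the gas phase, lowers the barrier, counted from the reactant at its lowest located minimum, by 4.3 kcal/mol. Finally, going from B3LYP-D3(BJ)/def2-SVP to ωB97X-D/def2-SVP//B3LYP-D3(BJ)/def2-SVP, in electronic energy in the gas phase, moves the barrier, counted from the reactant at its lowest located minimum, by 0.1 kcal/mol, which counts as about the same.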